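The ring in which the bonds change holds six reacting atoms at the saddle point of this step, which reads `COC(=O)[C:7]1=[CH:5]C[CH:2]=[CH:4]1.c1coc([CH:3]=[O:6])n1>>COC(=O)[C:7]1=[CH:4][C@H:2]2C[C@@H:5]1[C@H:3](c1ncco1)[O:6]2`. As drawn, from left to right, this step is a hetero-Diels-Alder reaction of a diene with a heterodienophile.

I start by walking round the drawing. The five-membered carbon ring on the left has two double bonds, C5-C7 and C4-C2, joined through C7-C4, and a methylene carbon links C5 to C2. The ester group stands on C7. The partner is an aldehyde on an oxazole ring, with C3 double-bonded to O6. Two bonds form: C5-C3 and C2-O6. C7-C4 rises to a double bond. C5-C7 drops to a single bond, C4-C2 drops to a single bond, and C3-O6 drops to a single bond. In the product, C2 carries O6, C5 carries C3, and the ester group still stands on C7, now at one end of a double bond to C4.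

I want a height for this step, yet any height I read in a paper belongs to some level. Here the saddle point and the minima on both sides were optimised at B3LYP-D3(BJ)/def2-SVP, and each other level is a single point on those geometries. How high is the barrier at each of them? How far apart do the numbers lie from one level to the next? Unless something else is named, an energy here is an electronic energy at B3LYP-D3(BJ)/def2-SVP in the gas phase and a barrier is counted from the separated molecules. The path computed for this step runs through the exo saddle point.

The differences come ahead of the heights. Keeping the basis set, set against B3LYP-D3(BJ)/def2-SVP, B3LYP/def2-SVP//B3LYP-D3(BJ)/def2-SVP raises the barrier, counted from the separated molecules, by 7.8 kcal/mol; both barriers are in electronic energy in the gas phase. A new functional enters next, and set against B3LYP-D3(BJ)/def2-SVP, M06-2X/6-311+G(d,p)//B3LYP-D3(BJ)/def2-SVP raises the barrier, counted from the separated molecules, by 2.9 kcal/mol; both barriers are in electronic energy in the gas phase. With that functional on its other basis set, set against B3LYP-D3(BJ)/def2-SVP, M06-2X/6-31G(d)//B3LYP-D3(BJ)/def2-SVP moves the barrier, counted from the separated molecules, by 0.7 kcal/mol: the two values count as about the same; both barriers are in electronic energy in the gas phase. The remaining level brings a functional and a basis set of its own, and set against B3LYP-D3(BJ)/def2-SVP, ωB97M-V/def2-TZVP//B3LYP-D3(BJ)/def2-SVP raises the barrier, counted from the separated molecules, by 3.3 kcal/mol; both barriers are in electronic energy in the gas phase.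

With those differences in hand, what are the heights themselves? On the geometries optimised at B3LYP-D3(BJ)/def2-SVP, the saddle point's and those of the minima on both sides, the barrier in electronic energy above the separated molecules in the gas phase comes to 15.9 kcal/mol at B3LYP-D3(BJ)/def2-SVP, 23.7 kcal/mol at B3LYP/def2-SVP, 18.8 kcal/mol at M06-2X/6-311+G(d,p), 16.6 kcal/mol at M06-2X/6-31G(d) and 19.2 kcal/mol at ωB97M-V/def2-TZVP.

Now the other end of the step: where does the product side lie against the starting molecules? For the whole step, the calculation has a reaction energy that comes to -10.1 kcal/mol between the separate, relaxed molecules of the two sides, in electronic energy at B3LYP-D3(BJ)/def2-SVP in the gas phase. Beside it stands a reaction energy that comes to -3.0 kcal/mol between the separate, relaxed molecules of the two sides, in electronic energy at B3LYP/def2-SVP//B3LYP-D3(BJ)/def2-SVP in the gas phase. The next entry is a reaction energy that comes to -13.1 kcal/mol between the separate, relaxed molecules of the two sides, in electronic energy at M06-2X/6-311+G(d,p)//B3LYP-D3(BJ)/def2-SVP in the gas phase. Then comes a reaction energy that comes to -17.0 kcal/mol between the separate, relaxed molecules of the two sides, in electronic energy at M06-2X/6-31G(d)//B3LYP-D3(BJ)/def2-SVP in the gas phase. The remaining entry is a reaction energy that comes to -13.3 kcal/mol between the separate, relaxed molecules of the two sides, in electronic energy at ωB97M-V/def2-TZVP//B3LYP-D3(BJ)/def2-SVP in the gas phase.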